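`C/[N+:5]([CH2-:10])=[CH:3]/[C:2](C)=[O:9].C[C:4]#[C:7]c1ncco1`

The question is what an acetyl group on C3 does to the barrier and the transition state of the reaction drawn here: `C/[N+:5]([CH2-:10])=[CH:3]/[C:2](C)=[O:9].C[C:4]#[C:7]c1ncco1>>C[N:5]1[CH2:10][C:7](c2ncco2)=[C:4](C)[C@H:3]1[C:2](C)=[O:9]`. In this acetyl member, C3 carries the acetyl group and one hydrogen, C10 is a bare methylene end, and N5 between them carries a methyl group. On the alkyne, C4 bears a methyl group and C7 bears the oxazole ring. The hydrogen member is `C[N+:5](=[CH2:3])[CH2-:10].C[C:4]#[C:7]c1ncco1>>C[N:5]1[CH2:3][C:4](C)=[C:7](c2ncco2)[CH2:10]1`, with a second hydrogen on C3 in place of the acetyl group. Two bonds form, C3-C4 and C10-C7, and a five-membered ring closes, while C4-C7 goes from a triple to a double bond and C3-N5 from a double to a single bond as drawn. The one change sits on C3, an atom that gains a bond.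

From these structures one would expect the bare ylide of the hydrogen member to be a very nucleophilic partner with a small orbital gap to the alkyne. The forecaster reasoned that the acetyl group would spread the negative charge onto oxygen and would stabilise the reactant. That should pull the filled orbital of the ylide down and widen its gap to an alkyne that was thought to be only weakly electron-poor. The forecaster expected the acetyl group to add some cost beside the methyl group on C4. The forecaster expected the hydrogen member to have the lower barrier, and it guessed a size for the gap between the two.

Now the energies. The level is ωB97M-V/def2-TZVP//B3LYP-D3(BJ)/def2-SVP in the gas phase, the energies are given in electronic energy and a barrier is counted from the complex of the two partners, unless something else is named. On the order of the two members, the blind forecast that the hydrogen member would have the lower barrier holds: the barrier in electronic energy above the complex of the two partners at ωB97M-V/def2-TZVP//B3LYP-D3(BJ)/def2-SVP in the gas phase for the hydrogen member, 4.4 kcal/mol, is lower than that for the acetyl member, 13.5 kcal/mol. The blind forecast of 6.0 kcal/mol for the gap by which the hydrogen member would lie below the other, both barriers taken in electronic energy above the complex of the two partners at ωB97M-V/def2-TZVP//B3LYP-D3(BJ)/def2-SVP in the gas phase, came out 3.1 kcal/mol too small. Going from the hydrogen member to the acetyl member, the barrier in electronic energy above the complex of the two partners at ωB97M-V/def2-TZVP//B3LYP-D3(BJ)/def2-SVP in the gas phase of the acetyl member lies 9.1 kcal/mol above that of the hydrogen member.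

In the transition state of the acetyl member, the carbonyl group is turned s-cis to the reacting C3-N5 double bond beside it. The acetyl group stands on C3. The next bond to ask about is C3-C4. In the optimised structures, C3-C4 at the transition state of the hydrogen member, 2.40 Å, is shorter than that bond at the transition state of the acetyl member, 2.56 Å. Bond orders are Wiberg bond orders in the IAO basis, at B3LYP-D3(BJ)/def2-SVP. For this bond, the share of its change in bond order that C3-C4 has made at the transition state of the hydrogen member, 21%, and that at the transition state of the acetyl member, 19%, are about the same.

The other forming bond is C10-C7, at the methylene end. C10-C7 at the transition state of the acetyl member, 2.30 Å, is shorter than that bond at the transition state of the hydrogen member, 2.64 Å. The share of its change in bond order that C10-C7 has made at the transition state of the hydrogen member, 13%, is smaller than that at the transition state of the acetyl member, 25%. Inside each member, C10-C7 at the transition state of the hydrogen member, 2.64 Å, is longer than C3-C4, 2.40 Å, while C10-C7 at the transition state of the acetyl member, 2.30 Å, is shorter than C3-C4, 2.56 Å. The transition state is early in both members.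

Both paths end at the five-membered ring. The reaction energy in electronic energy between the minima at the two ends of the path at ωB97M-V/def2-TZVP//B3LYP-D3(BJ)/def2-SVP in the gas phase for the hydrogen member, -84.8 kcal/mol, is lower than that for the acetyl member, -59.4 kcal/mol.

Does the C10-C7 distance at the transition state go along with the barrier in this pair?

In this pair the lower barrier in electronic energy above the complex of the two partners at ωB97M-V/def2-TZVP//B3LYP-D3(BJ)/def2-SVP in the gas phase goes with the longer C10-C7 distance at the transition state.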